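`[CH:1]#[N+:4][S-:8].C[C:9](c1cccnc1)=[CH2:3]`

The bonds to make are C1-C3 and S8-C9, and you can find them in the reaction as drawn: `[CH:1]#[N+:4][S-:8].C[C:9](c1cccnc1)=[CH2:3]>>C[C@:9]1(c2cccnc2)[S:8][N:4]=[CH:1][CH2:3]1`. What has to give way for them? Nothing breaks outright, as you see when you count the bonds at each atom. C1-N4 drops from a triple to a double bond, and C3-C9 drops to a single bond. So two bonds form and two others change order, all in the same step.

Now take each partner in turn. What is `[CH:1]#[N+:4][S-:8]`? It is a chain of three atoms, C1, N4 and S8, with a hydrogen on C1, a formal plus charge on N4 and a formal minus charge on S8. And `[CH2:3]=[C:9](C)c1cccnc1`? It is an alkene with a methylene end, C3, and a substituted end, C9. That C9 carries a methyl group and a pyridine ring, joined through a ring carbon that stands two bonds from the ring nitrogen.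

Which end of the chain meets which end of the alkene? You read that off the product, `C[C@@:9]1(c2cccnc2)[CH2:3][CH:1]=[N:4][S:8]1`. There C1 is bonded to C3, and S8 to C9. Walk round the ring and you pass C9, S8, N4, C1 and C3, then come back to C9, so the ring has five atoms. The formal charges on N4 and S8 are gone, and N4 is still bonded to S8. The hydrogen on C1 stays there and C3 keeps both of its hydrogens, so no hydrogen moves. C9 now holds four different groups, and the drawing gives it one configuration.

Between the complex of the two partners and this product stands one saddle point, and its energy is your next question.

Energies are electronic, at B3LYP-D3(BJ)/def2-SVP; the barrier is counted from the complex of the two partners; each number in a solvent rests on single points at the gas-phase geometries and is set against the gas phase; 0.5 kcal/mol or less counts as about the same. The calculation gives this step a barrier of 8.9 kcal/mol in the gas phase. With the conductor-like model, acetonitrile raises the barrier by 1.4 kcal/mol; toluene raises it by 0.6 kcal/mol. C9 keeps its methyl group and its pyridine ring through the step. With SMD, acetonitrile raises the barrier by 1.0 kcal/mol; toluene raises it by 0.3 kcal/mol: the second counts as about the same as in the gas phase. Which of the two continuum models is used, the conductor-like one or SMD, moves the barrier by no more than 0.5 kcal/mol for either solvent. Charges are IAO charges. The labelled atoms are, as drawn, C1, N4 and S8 of the chain and C3 and C9 of the alkene: C1-C3 and S8-C9 form, C1-N4 drops to a double bond, and C3-C9 drops to a single bond. At the transition state the labelled atoms bear about as much charge, signs aside, as at the reactant end of the path. Of every 100 steps computed alike whose labelled atoms bear about as much charge, signs aside, at the transition state, acetonitrile in the conductor-like model lowers the barrier in 47, leaves it about the same in 35 and raises it in 18: this step is one of the 18 with the higher barrier; in SMD acetonitrile raises this step's barrier.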